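`N#CC[C:7]#[N+:4][S-:9].CO[C@H](C)[CH:6]=[O:5]`

The bonds to be made are C7-C6 and S9-O5, and the drawing behind them is `N#CC[C:7]#[N+:4][S-:9].CO[C@H](C)[CH:6]=[O:5]>>CO[C@H](C)[C@@H:6]1[C:7](CC#N)=[N:4][S:9][O:5]1`. As drawn, from left to right, this step is a 1,3-dipolar cycloaddition of a nitrile sulfide to a carbonyl group. This way round is one of two ways in which these two partners could add; calculation alone does not settle which way such partners take in an experiment.

In the nitrile sulfide, the end atom S9 carries a formal negative charge and is bound to N4, which carries a formal positive charge. N4 is joined to C7 by a triple bond. C7 bears a methylene group, and that methylene group bears a cyano group. The other molecule is an aldehyde. Its carbonyl carbon C6 has a double bond to O5, one hydrogen, and a neighbouring carbon that bears a methoxy group, a methyl group and a hydrogen. C6-O5 drops to a single bond. C7-N4, a triple bond in the nitrile sulfide, is a double bond in the product. The new five-membered ring runs C6, C7, N4, S9, O5, and it carries no formal charge. C6 is now a stereocentre that bears its hydrogen and the side carbon with the methoxy group, and C7 bears the cyanomethyl arm.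

In this class two molecules meet at the saddle point; its barriers here are measured from the separated molecules, at B3LYP-D3(BJ)/def2-SVP, on that level's own geometries and harmonic frequencies, each gas ideal at 1 atm, 298.15 K. To the electronic barrier are added the changes in zero-point energy and thermal enthalpy and the entropy term, which is minus the temperature times the change in entropy. This step has an electronic barrier of 5.1 kcal/mol; in free energy it stands at 20.6 kcal/mol: a correction of +15.5 kcal/mol. Taken alone the entropy term amounts to +14.8 kcal/mol; joining two freely moving molecules into one unit at the saddle point trades translation and rotation for vibration. +13.8 kcal/mol is the median correction over 52 of the class's steps, and +12.3 kcal/mol to +15.1 kcal/mol holds four in five of them; the step told here lies over that range. The class's lesson for a further step: electronic barrier plus 13.8 kcal/mol for the barrier in free energy; a margin of 1.5 kcal/mol covered at least four in five counted steps. This step's own sum, 18.9 kcal/mol, misses the computed 20.6 kcal/mol by 1.7 kcal/mol: outside the margin.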